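`C1CC1[C:1](C1CC1)=[S+:3][O-:4].FC(F)(F)[C:5]#[CH:6]`

Take the ring of five atoms that the reacting atoms form at the saddle point of this step: C1, S3, O4, C5 and C6. Which molecules bring them? You read that from the reaction as drawn: `C1CC1[C:1](C1CC1)=[S+:3][O-:4].FC(F)(F)[C:5]#[CH:6]>>FC(F)(F)[C:5]1=[CH:6][C:1](C2CC2)(C2CC2)[S:3][O:4]1`. The step drawn here, read from left to right, is a 1,3-dipolar cycloaddition of a sulfine (a thiocarbonyl oxide) to an alkyne.

Look at the left-hand side. The sulfine is `[O-:4][S+:3]=[C:1](C1CC1)C1CC1`. Its C1 carries two cyclopropyl groups, each a ring of three carbons, and a double bond to S3. S3 bears a formal positive charge and a single bond to O4, and O4 bears a formal negative charge. So C1, S3 and O4 make a chain of three atoms, with C1 and O4 as its two ends. The alkyne is `[CH:6]#[C:5]C(F)(F)F`. C5 and C6 are joined by a triple bond; C5 carries the trifluoromethyl group with its three fluorines, and C6 carries the one hydrogen.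

Which ends meet? C1-C6 forms, a new bond from the carbon with the two cyclopropyl groups to the alkyne carbon with the hydrogen. O4-C5 forms, a new bond from the oxygen to the alkyne carbon with the trifluoromethyl group. No bond breaks. And the bonds already there? C1-S3 drops to a single bond. C6-C5 drops to a double bond. O4-S3 is drawn single on both sides of the arrow.

What is new in `FC(F)(F)[C:5]1=[CH:6][C:1](C2CC2)(C2CC2)[S:3][O:4]1`? You see a five-membered ring closed by C1-C6 and O4-C5, with one double bond in it, between C5 and C6. C1 now bears four single bonds, to its two cyclopropyl groups, to S3 and to C6, and S3 and O4 bear no formal charge.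

Counted from the separated molecules; in this class two molecules meet at the saddle point; all at B3LYP-D3(BJ)/def2-SVP, geometries and harmonic frequencies too, as ideal gases at 298.15 K and 1 atm each. The Gibbs free energy of activation is the electronic barrier plus the changes in zero-point energy and thermal enthalpy, plus the entropy term, which is minus the temperature times the change in entropy. 12.2 kcal/mol in electronic energy, 25.1 kcal/mol in free energy: a correction of +12.9 kcal/mol. The entropy term alone comes to +12.7 kcal/mol: at the saddle point two molecules move as one unit, and free motion has turned into vibration. In the 615 reactions counted for this class the median correction is +13.8 kcal/mol, four in five from +12.6 kcal/mol to +15.3 kcal/mol; here it lies inside that range. For a further reaction of the class: its electronic barrier plus 13.8 kcal/mol, margin 1.5 kcal/mol: enough in at least four of five counted reactions. Here: 26.0 kcal/mol by the sum, 25.1 kcal/mol by the calculation: 0.9 kcal/mol apart, inside the margin. A basis as small as def2-SVP describes oxidised sulfur poorly. This step's electronic barrier is better taken from ωB97M-V/def2-TZVP, which on the same geometries gives 21.1 kcal/mol.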